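The bonds to be made and broken lie between the labelled atoms of `C[c:6]1[n:10][n:9][cH:3][n:2][n:5]1.CC(=O)O[CH:1]=[CH2:7]>>CC(=O)O[C@@H:1]1[C@H:3]2[N:9]=[N:10][C@:6](C)([N:5]=[N:2]2)[CH2:7]1`. As drawn, from left to right, this step is a Diels-Alder reaction of an azine with an alkene or allene. The azine, `C[c:6]1[n:10][n:9][cH:3][n:2][n:5]1`, is a methyltetrazine, its ring of six members holding four nitrogen atoms and two carbon atoms. The alkene, `[CH2:7]=[CH:1]OC(C)=O`, is vinyl acetate. The product, `CC(=O)O[C@H:1]1[CH2:7][C@:6]2(C)[N:10]=[N:9][C@H:3]1[N:2]=[N:5]2`, is one bicyclic molecule built from both. Two bonds form, C6-C7 and C3-C1, and no bond breaks outright. C6, which carries the methyl group, joins the methylene end C7; C3, which carries a hydrogen atom, joins C1, which carries the acetate oxygen and a hydrogen atom. C6 and C3 stand opposite each other in the azine ring, with a pair of nitrogen atoms on either side between them. C7-C1 drops to a single bond. In the ring, C6-N5, C6-N10, N2-C3 and N9-C3 each drop to a single bond, while N5-N2 and N10-N9 each rise to a double bond. The product has C3 and C6 as bridgeheads, joined by three bridges of two atoms each: N9 and N10, N2 and N5, C1 and C7. Its drawing fixes the configuration at C1, C3 and C6. Throughout this class two molecules become one; both reaction energies are differences between the separate, relaxed molecules of the two sides, product side less reactant side; the level is B3LYP-D3(BJ)/def2-SVP in the gas phase, for geometries and harmonic frequencies too; each species counts as an ideal gas at 1 atm, 298.15 K. This step's reaction energy is -21.3 kcal/mol in electronic energy and -2.2 kcal/mol in free energy: a correction of +19.1 kcal/mol. The entropy term alone comes to +16.1 kcal/mol: the product is one molecule where two moved and turned freely, and that motion is now vibration; the remaining +3.0 kcal/mol of the correction comes from zero-point energy and thermal enthalpy. Taking every class together, over 22,021 computed steps in which two molecules become one, none larger than 28 non-hydrogen atoms, the median of the corrections is +18.1 kcal/mol and four in five fall between +16.1 kcal/mol and +19.7 kcal/mol; a step of an unknown class can go by this: add 18.1 kcal/mol to its electronic reaction energy, give or take 2.0 kcal/mol. The margin is too narrow for some kinds of joining, though, whose correction is only about 15 kcal/mol. Narrowed to this class (586 counted steps) the median correction is +18.7 kcal/mol and four in five fall between +17.4 kcal/mol and +20.2 kcal/mol; the step told here stands inside that range. The finer rule puts the reaction energy in free energy of a further step of the class at its electronic reaction energy plus 18.7 kcal/mol, margin 1.5 kcal/mol (how far that range reaches from its median); both margins are on the correction between the two kinds of energy, neither on the level's own error. For this step the coarser estimate is -3.2 kcal/mol, the computed value -2.2 kcal/mol: 1.0 kcal/mol away, inside the coarser rule's margin of 2.0 kcal/mol. Worked with the class's median, -21.3 kcal/mol plus 18.7 kcal/mol comes to -2.6 kcal/mol, 0.4 kcal/mol from the computed -2.2 kcal/mol, inside the class's margin of 1.5 kcal/mol; of the two the class's rule lands nearer.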